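`C1CC1[N+:7](=[CH2:1])[O-:4].Cl[C:6]#[CH:9]`

Start with what stays the same in both reactions. The partner is `[CH:9]#[C:6]Cl`, with chlorine on C6 and hydrogen on C9, and it meets the same three-atom unit in each case: the methylene carbon C1, doubly bonded to the cationic N7, which carries the anionic O4. The cyclopropyl reaction as drawn is `C1CC1[N+:7](=[CH2:1])[O-:4].Cl[C:6]#[CH:9]>>Cl[C:6]1=[CH:9][CH2:1][N:7](C2CC2)[O:4]1`, and the phenyl reaction is `c1ccc([N+:7](=[CH2:1])[O-:4])cc1.Cl[C:6]#[CH:9]>>Cl[C:6]1=[CH:9][CH2:1][N:7](c2ccccc2)[O:4]1`. In each, C1-C9 and O4-C6 form, C1-N7 drops to a single bond, C6-C9 drops from a triple to a double bond, and a ring of five atoms closes: C1, N7, O4, C6 and C9.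

The one change is the group on N7: cyclopropyl in `[CH2:1]=[N+:7]([O-:4])C1CC1`, phenyl in `[CH2:1]=[N+:7]([O-:4])c1ccccc1`. That group takes part in neither new bond. It sits on N7, and N7 stands directly next to C1 and O4, the two atoms of this unit that take up the new bonds.

What has to be known? Does a group placed there touch the barrier at all, and if it does, by how much? Does the answer stay put when the method changes? And if the barriers differ, is any trace of that difference to be found at the transition states?

The setting, unless another is named: electronic energy, ωB97M-V/def2-TZVP//B3LYP-D3(BJ)/def2-SVP, the gas phase, with a barrier measured from the separated molecules. For this pair, from the phenyl member to the cyclopropyl member the barrier in electronic energy above the separated molecules at ωB97M-V/def2-TZVP//B3LYP-D3(BJ)/def2-SVP in the gas phase goes up by 3.3 kcal/mol, from 9.4 kcal/mol to 12.7 kcal/mol. A careful reader asks for a second pair of figures from the same structures. From those optimised structures, the barrier in electronic energy above the separated molecules at B3LYP-D3(BJ)/def2-SVP in the gas phase for the cyclopropyl member, 8.4 kcal/mol, is higher than that for the phenyl member, 5.0 kcal/mol.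

Does the end of the path differ as well? The reaction energy in electronic energy between the separate, relaxed molecules of the two sides at ωB97M-V/def2-TZVP//B3LYP-D3(BJ)/def2-SVP in the gas phase for the phenyl member, -59.0 kcal/mol, is lower than that for the cyclopropyl member, -56.8 kcal/mol.

Now the transition states themselves, and for them a definition is needed: the bond orders are of Wiberg's kind, in the IAO basis, at B3LYP-D3(BJ)/def2-SVP. How far along the path does each one stand? The transition state is early in both members.

At O4 the question is the distance to C6, and for both new bonds the question is how much of the change in bond order has been made. The two members are about the same in the O4-C6 distance, the share of its change in bond order that C1-C9 has made and the share of its change in bond order that O4-C6 has made, all at the transition state.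

One quantity remains: how long is C1-C9 at each saddle point? C1-C9 at the transition state of the phenyl member, 2.28 Å, is longer than that bond at the transition state of the cyclopropyl member, 2.21 Å.

Does the C1-C9 distance go along with the barrier in this pair?

In this pair the lower barrier in electronic energy above the separated molecules at ωB97M-V/def2-TZVP//B3LYP-D3(BJ)/def2-SVP in the gas phase goes with the longer C1-C9 distance at the transition state.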